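`COC[C@@H:9](C)[CH2:6][N+:8](C)(C)[O-:3]`

The bonds of this step: H9-O3 forms, H9-C9 breaks, C6-N8 breaks, and C9-C6 rises to a double bond. In the drawn reactant `COC[C@@H:9](C)[CH2:6][N+:8](C)(C)[O-:3]`, N8 carries a formal plus charge, two methyl groups and O3, and O3 carries the formal minus charge. C6 is a methylene linking N8 to C9. C9 holds H9, a methyl group and a methoxymethyl group. So the base and the leaving group are in one molecule: O3 picks up H9 from C9 while N8 departs from C6. The step splits that one molecule into two, the alkene `[CH2:6]=[C:9](C)COC` and `C[N:8](C)[OH:3]`, where the former H9 sits on O3 and O3 is still attached to N8. Both formal charges are gone in the products.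

Open points for this saddle point: how high is it, which minimum is the zero of the count, and how much does the figure move when the geometries stay and the method changes?

Convention for these notes: energies are given in electronic energy at ωB97M-V/def2-TZVP//B3LYP-D3(BJ)/def2-SVP in the gas phase, unless something else is named, and a barrier is counted from the reactant at its lowest located minimum. On that convention the step has a barrier of 28.8 kcal/mol in electronic energy above the reactant at its lowest located minimum at ωB97M-V/def2-TZVP//B3LYP-D3(BJ)/def2-SVP in the gas phase.

Now the zero. There is one reactant molecule here, so no pair of partners enters the count. The path leaving the saddle point toward the reactant side ends in a minimum of its own, and that minimum is a second place to count from. Measured from there, the calculation has a barrier of 26.6 kcal/mol in electronic energy above the minimum at the reactant end of the path at ωB97M-V/def2-TZVP//B3LYP-D3(BJ)/def2-SVP in the gas phase.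

Next question: what does the same saddle point cost with other methods? Keeping the structures of the saddle point and of the minima on both sides as B3LYP-D3(BJ)/def2-SVP gave them, the barrier in electronic energy above the reactant at its lowest located minimum in the gas phase is 19.0 kcal/mol at B3LYP-D3(BJ)/def2-SVP, 23.0 kcal/mol at B3LYP-D3(BJ)/def2-TZVP, 27.8 kcal/mol at M06-2X/6-31G(d), 24.3 kcal/mol at PBE0-D3(BJ)/def2-TZVP and 28.8 kcal/mol at ωB97M-V/def2-TZVP.

Three shifts go into these notes as well, each taken against the method that made the geometries. For the basis set step within the same functional, in electronic energy in the gas phase, the change from B3LYP-D3(BJ)/def2-SVP to B3LYP-D3(BJ)/def2-TZVP//B3LYP-D3(BJ)/def2-SVP raises the barrier, counted from the reactant at its lowest located minimum, by 4.0 kcal/mol. Next comes the second one: in electronic energy in the gas phase, the change from B3LYP-D3(BJ)/def2-SVP to M06-2X/6-31G(d)//B3LYP-D3(BJ)/def2-SVP raises the barrier, counted from the reactant at its lowest located minimum, by 8.8 kcal/mol. And for the third, in electronic energy in the gas phase, the change from B3LYP-D3(BJ)/def2-SVP to PBE0-D3(BJ)/def2-TZVP//B3LYP-D3(BJ)/def2-SVP raises the barrier, counted from the reactant at its lowest located minimum, by 5.3 kcal/mol.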